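`[CH:9]#[N+:3][O-:6].COC[CH:8]=[CH2:5]`

Five atoms make up the ring in which the bonds change at the saddle point: C9, N3 and O6 from `[CH:9]#[N+:3][O-:6]`, C8 and C5 from `[CH2:5]=[CH:8]COC`. What has to happen can be read from the drawn structures. C9-C8 forms and O6-C5 forms. C8-C5 drops to a single bond, and C9-N3 drops from a triple to a double bond. The methoxymethyl group stands on C8, the alkene carbon that is joined to C9, while the methylene end C5 is joined to O6. The product is `COC[C@@H]1C=NOC1`.

A sceptic asks at once what a barrier for this step is a barrier of. Which energy, which medium, counted from where? The convention comes before any value: unless something else is named, an energy here is an electronic energy at B3LYP-D3(BJ)/def2-SVP in the gas phase, and a barrier is counted from the separated molecules. The saddle point and the minima on both sides were optimised at that level, and every other level is a single point on those structures.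

How high is the climb at the level that found the structures? The calculation gives a barrier of 10.8 kcal/mol in electronic energy above the separated molecules at B3LYP-D3(BJ)/def2-SVP in the gas phase. And what is set free once the ring is closed? The calculation gives a reaction energy of -43.2 kcal/mol in electronic energy between the separate, relaxed molecules of the two sides at B3LYP-D3(BJ)/def2-SVP in the gas phase.

How does the number move when the functional is exchanged while the basis set stays? For one range-separated functional, going from B3LYP-D3(BJ)/def2-SVP to ωB97X-D/def2-SVP//B3LYP-D3(BJ)/def2-SVP, in electronic energy in the gas phase, raises the barrier, counted from the separated molecules, by 3.6 kcal/mol. For its relative, going from B3LYP-D3(BJ)/def2-SVP to ωB97M-V/def2-SVP//B3LYP-D3(BJ)/def2-SVP, in electronic energy in the gas phase, raises the barrier, counted from the separated molecules, by 2.9 kcal/mol.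

What happens when the first of these two is given the triple-zeta basis set? Here going from B3LYP-D3(BJ)/def2-SVP to ωB97X-D/def2-TZVP//B3LYP-D3(BJ)/def2-SVP, in electronic energy in the gas phase, raises the barrier, counted from the separated molecules, by 5.5 kcal/mol, and the reaction energy there comes out as a reaction energy of -46.0 kcal/mol in electronic energy between the separate, relaxed molecules of the two sides at ωB97X-D/def2-TZVP//B3LYP-D3(BJ)/def2-SVP in the gas phase.

Two further functionals were tried with the triple-zeta basis set. For one of them, going from B3LYP-D3(BJ)/def2-SVP to PBE0-D3(BJ)/def2-TZVP//B3LYP-D3(BJ)/def2-SVP, in electronic energy in the gas phase, raises the barrier, counted from the separated molecules, by 1.4 kcal/mol. For the other, going from B3LYP-D3(BJ)/def2-SVP to M06-2X/def2-TZVP//B3LYP-D3(BJ)/def2-SVP, in electronic energy in the gas phase, raises the barrier, counted from the separated molecules, by 6.6 kcal/mol.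

What, then, does a reader hold who asks for the barrier of this one step? Set side by side, with the saddle point and the minima on both sides kept as optimised at B3LYP-D3(BJ)/def2-SVP, the barrier in electronic energy above the separated molecules in the gas phase comes to 17.4 kcal/mol at M06-2X/def2-TZVP, 12.2 kcal/mol at PBE0-D3(BJ)/def2-TZVP, 13.7 kcal/mol at ωB97M-V/def2-SVP, 14.4 kcal/mol at ωB97X-D/def2-SVP, 16.3 kcal/mol at ωB97X-D/def2-TZVP and 10.8 kcal/mol at B3LYP-D3(BJ)/def2-SVP.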